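Two bonds must form and one must break in `[CH:4]#[CH:1].COc1cccc([S:7][OH:2])c1>>COc1cccc([S@@:7]([CH:1]=[CH2:4])=[O:2])c1`: C4-H2 and C1-S7 form, and O2-H2 breaks. As drawn, from left to right, this step is a syn addition of a sulfenic acid to an alkyne over five centres, giving the vinyl sulfoxide. Partner A is `[CH:4]#[CH:1]`, which bears C1 and C4, and partner B is `COc1cccc([S:7][OH:2])c1`, which bears O2, S7 and H2.

The drawing settles a few things. C1 and C4 each carry one hydrogen, and the carbon-carbon triple bond between them ends as a double bond, while O2-S7 goes from a single to a double bond. S7 carries the aromatic ring, whose methoxy group stands meta to sulfur. O2 carries H2, the hydrogen that has to travel to C4. What the drawing leaves open comes as questions. Do these changes belong to a single stage of the path, or to several? Along the path the bonds change in one stage.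

Next comes the saddle point, and any talk of progress needs a definition: charges are IAO charges and bond orders are Wiberg bond orders in the IAO basis, at B3LYP-D3(BJ)/def2-SVP. The optimised saddle point has C4-H2 at 1.46 Å and C1-S7 at 2.36 Å and O2-H2 at 1.16 Å at the transition state. A distance needs reference points. For the breaking bond the calculation puts O2-H2 at 0.98 Å at the reactant end of the path, and the forming bonds end with C4-H2 at 1.10 Å at the product end of the path and C1-S7 at 1.82 Å.

How far has each bond come, measured by bond order? O2-H2 has made 37% of its change in bond order at the transition state, and C4-H2 has made 37% of its change in bond order. At the transition state, O2-H2 and C4-H2 are about equally far along. For the other forming bond, C1-S7 has made 44% of its change in bond order at the transition state. The triple bond of partner A shows up as C4-C1 with a bond order of 2.43. Where does the saddle point lie between the two ends of the path? On average the three forming and breaking bonds stand at 40% of their change in bond order, and the saddle point is early.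

Does charge pass between the partners, and in which direction? Partner B has given up 0.16 e of charge at the transition state, and partner A has taken up 0.16 e of charge at the transition state. The frontier orbitals can be put the same question: the gap from the HOMO of partner A to the LUMO of partner B at B3LYP-D3(BJ)/def2-SVP, 7.3 eV, is larger than the gap from the HOMO of partner B to the LUMO of partner A at B3LYP-D3(BJ)/def2-SVP, 6.7 eV.

What moves in the passage over the saddle point? The structure has a single imaginary frequency of 883i cm-1. C4-H2 makes up 54% of the stretching of the three forming and breaking bonds in the imaginary mode, and O2-H2 makes up 44% of the stretching of the three forming and breaking bonds in the imaginary mode.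

Now the energies, whose terms must be plain: unless something else is named, an energy here is an enthalpy at ωB97M-V/def2-TZVP on geometries from B3LYP-D3(BJ)/def2-SVP in the gas phase and a barrier is counted from the complex of the two partners. What does it cost to bend each partner into shape? The electronic distortion energy of partner A at B3LYP-D3(BJ)/def2-SVP in the gas phase, 17.2 kcal/mol, and that of partner B, 17.8 kcal/mol, are about the same. What acts between the bent partners? The calculation gives an electronic interaction energy of -27.5 kcal/mol between the two distorted partners at the transition state at B3LYP-D3(BJ)/def2-SVP in the gas phase.

How high is the barrier itself? The climb comes out as a 15.5 kcal/mol barrier at ωB97M-V/def2-TZVP//B3LYP-D3(BJ)/def2-SVP in the gas phase, in enthalpy, above the complex of the two partners. Where does the step end? The balance of the path is a reaction energy of -24.4 kcal/mol at ωB97M-V/def2-TZVP//B3LYP-D3(BJ)/def2-SVP in the gas phase, in enthalpy, between the minima at the two ends of the path.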